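Here is the step as drawn: `C/[N:9]=[C:4](\C(F)(F)F)[O:6][c:8]1ccc(-c2ccco2)cc1>>C[N:9]([C:4](C(F)(F)F)=[O:6])[c:8]1ccc(-c2ccco2)cc1`. As drawn, from left to right, this step is a Chapman rearrangement. What sits at the reacting atoms? Start with C4 in the reactant: you see a trifluoromethyl group on it, a double bond to N9 and a single bond to O6. N9 has a methyl group as its other partner. O6 links C4 to C8, a carbon of a benzene ring, and both ring carbons beside C8 carry hydrogen. Where is the substituent on that ring? Directly across from C8 you find a furan ring, joined through the carbon next to its oxygen. The reactant is an imidate with an aryl group on oxygen. Now trace the path from C8 to N9 in that drawing: it runs through O6 and C4, three bonds long. And the product? It is an amide: N9 is bonded to three carbons, namely the methyl carbon, C4 and C8, and O6 is now the carbonyl oxygen on C4. Which bonds change between the two drawings? C8 passes from O6 to N9: C8-O6 breaks and C8-N9 forms. On the other side of the chain, O6-C4 rises to a double bond and C4-N9 drops to a single bond. Barriers are heights above the reactant at its lowest located minimum; every structure stays as optimised in the gas phase; a solvent model changes the energy alone; the level is B3LYP-D3(BJ)/def2-SVP throughout, and the kind of energy is electronic. This step's barrier is 43.8 kcal/mol in the gas phase and 42.6 kcal/mol in a conductor-like polarizable continuum model of toluene, and the shift is -1.2 kcal/mol. In the class as counted, 151 steps, the shifts centre on a median of -1.1 kcal/mol, with eight of ten inside -1.9 kcal/mol to -0.6 kcal/mol; this step is one of the counted; it lies within that span. For a further step that belongs to this class, the barrier in the gas phase less 1.1 kcal/mol serves as the estimate of the one in the conductor-like model of toluene; the margin that goes with the estimate is 0.8 kcal/mol, the span's greatest distance from the median; that margin is on the change of medium alone; with 0.8 kcal/mol of margin on 1.1 kcal/mol, eight cases of ten share the sign of the shift, while its size runs from -1.9 kcal/mol to -0.6 kcal/mol. Carried out on this step, the rule gives 43.8 kcal/mol less 1.1 kcal/mol, that is 42.7 kcal/mol; computed in the conductor-like model of toluene, the barrier is 42.6 kcal/mol; the two lie 0.1 kcal/mol apart, inside the margin; with nothing taken off the gap would be 1.2 kcal/mol.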